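`C[CH:7]=[C:4]=O.CC(C)(C)[CH:6]=[O:9]>>CC(C)(C)[C@H:6]1[C@@H:7](C)[C:4](=O)[O:9]1`

`C[CH:7]=[C:4]=O.FC(F)(F)[CH:6]=[O:9]>>C[C@H:7]1[C:4](=O)[O:9][C@H:6]1C(F)(F)F`

The pair shown is made of two reactions of a single class: from left to right as drawn, a [2+2] cycloaddition of a ketene with a carbonyl compound to a beta-lactone each time.

One group differs between the two drawings: the tert-butyl member has a tert-butyl group on C6, and the trifluoromethyl member has a trifluoromethyl group on that carbon. On the left-hand side of both stands the same ketene, `C[CH:7]=[C:4]=O`, with C7 as the carbon bearing the methyl group and C4 as the carbon bearing the ketene oxygen. Its partner is an aldehyde, with C6 as the carbonyl carbon and O9 as the carbonyl oxygen: `CC(C)(C)[CH:6]=[O:9]` in the tert-butyl member and `[O:9]=[CH:6]C(F)(F)F` in the trifluoromethyl member. On the right-hand side each member has one molecule, a beta-lactone with a four-membered ring: `C[C@H:7]1[C:4](=O)[O:9][C@H:6]1C(C)(C)C` and `C[C@H:7]1[C:4](=O)[O:9][C@H:6]1C(F)(F)F`. The ring is made up of C4, C7, C6 and O9. Every atom of the left-hand side ends up in that molecule, with nothing split off. Two bonds are new on the right-hand side: C7-C6 and C4-O9. C7-C4 drops to a single bond, and C6-O9 drops to a single bond. C6 and C7 are stereocentres on the right-hand side, and the left-hand side has none. The changed group stands on an atom whose bonds change, C6, on both sides: on the right-hand side C6 is the ring carbon between C7 and O9.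

At neither level is a structure relaxed again: reactants and products stand as optimised at B3LYP-D3(BJ)/def2-SVP; a reaction energy is, for both members, the difference between the separate, relaxed molecules of the two sides, left-hand side subtracted from right-hand side; the four reaction energies are electronic energies, computed for the gas phase; lower means more negative or less positive, and a lower member is named only where the two differ by more than 1.0 kcal/mol. The tert-butyl member has a reaction energy of -30.6 kcal/mol at B3LYP-D3(BJ)/def2-SVP, the trifluoromethyl member one of -40.4 kcal/mol; the trifluoromethyl member's reaction energy is the lower of the two, by 9.8 kcal/mol. The reaction energies at ωB97M-V/def2-TZVP are -31.3 kcal/mol (the tert-butyl member) and -40.0 kcal/mol (the trifluoromethyl member): a difference of 8.7 kcal/mol, and the trifluoromethyl member lies lower. The difference, the trifluoromethyl member's reaction energy less the tert-butyl member's, is what a formal exchange would cost or give: the trifluoromethyl member's reaction forwards together with the tert-butyl member's backwards. The step from B3LYP-D3(BJ)/def2-SVP to ωB97M-V/def2-TZVP changes the reaction energy of the tert-butyl member by -0.7 kcal/mol and that of the trifluoromethyl member by +0.4 kcal/mol; with its sign, the difference is -9.8 kcal/mol before and -8.7 kcal/mol after the change, 1.1 kcal/mol apart. Within the class (461 counted pairs from 357 reactions), by size, reaction energies shift by 0.8 kcal/mol in the median and differences change by 0.4 kcal/mol; eight in ten differences change by no more than 0.9 kcal/mol; for the 393 pairs that can be ranked at B3LYP-D3(BJ)/def2-SVP, the ranking at ωB97M-V/def2-TZVP is the same in 382, reversed in none and too close to call in 11; this pair was itself counted. Given a further pair from this class, take the difference at ωB97M-V/def2-TZVP to be its value at B3LYP-D3(BJ)/def2-SVP: within 0.9 kcal/mol of that value eight times out of ten; the ranking is kept in 382 of 393 ranked pairs; for a single reaction energy the median shift is 0.8 kcal/mol, two times the difference's 0.4 kcal/mol or more; the counts compare one setting with the other and give no verdict on either level. For this pair the rule is off by 1.1 kcal/mol, a miss outside the 0.9 kcal/mol that covers eight pairs in ten; at B3LYP-D3(BJ)/def2-SVP as at ωB97M-V/def2-TZVP, the lower reaction energy belongs to the trifluoromethyl member.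

How often such an estimate holds was counted on some computed cases of the class; for further cases it may hold less often.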